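`[H]/N=[C:7](\C)[C:4](=[C:9](N)N)[NH2:3]`

Three atoms carry the whole event: at the saddle point C4, C7 and C9 form a ring of three atoms, and every bond that changes touches it. What has to be known before any energy is asked for? The connectivity at both ends. In the reactant `[H]/N=[C:7](\C)[C:4](=[C:9](N)N)[NH2:3]` the imine carbon C7, which also bears a methyl group, is attached to C4. C4 holds the amino nitrogen N3 and is drawn with a double bond to C9, and C9 carries two amino groups. In the product `[H]/N=[C:7](\C)[C:9](N)(N)[C-:4]=[NH2+:3]` the imine carbon stands on C9. The bond C9-C7 forms and the bond C4-C7 breaks, so the imidoyl group has moved from one carbon to its neighbour. C4-C9 drops to a single bond, and C4-N3 rises to a double bond. C4 is left with two neighbours and a formal negative charge, while N3 takes a formal positive charge. The whole step is `[H]/N=[C:7](\C)[C:4](=[C:9](N)N)[NH2:3]>>[H]/N=[C:7](\C)[C:9](N)(N)[C-:4]=[NH2+:3]`.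

How high does such a shift stand above its starting minimum, and how much energy separates the two ends? A convention must be fixed before any figure can mean something: what follows is electronic energy at B3LYP-D3(BJ)/def2-SVP in the gas phase wherever nothing else is named, with each barrier counted from the minimum at the reactant end of the path. For the climb the calculation gives a barrier of 76.1 kcal/mol in electronic energy above the minimum at the reactant end of the path at B3LYP-D3(BJ)/def2-SVP in the gas phase. For the distance between the two minima it gives a reaction energy of 57.4 kcal/mol in electronic energy between the minima at the two ends of the path at B3LYP-D3(BJ)/def2-SVP in the gas phase.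

A sceptic then asks how firmly these figures stand. The saddle point and the minima on both sides stay as they were optimised. What happens when the same functional is taken without its dispersion term? The calculation gives a barrier of 76.6 kcal/mol in electronic energy above the minimum at the reactant end of the path at B3LYP/def2-SVP//B3LYP-D3(BJ)/def2-SVP in the gas phase, and going from B3LYP-D3(BJ)/def2-SVP to B3LYP/def2-SVP//B3LYP-D3(BJ)/def2-SVP, in electronic energy in the gas phase, moves the barrier, counted from the minimum at the reactant end of the path, by 0.5 kcal/mol, which counts as about the same. Between the two ends it gives a reaction energy of 58.0 kcal/mol in electronic energy between the minima at the two ends of the path at B3LYP/def2-SVP//B3LYP-D3(BJ)/def2-SVP in the gas phase.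

What does another functional with another basis set make of the same structures? For the ends of the path the calculation gives a reaction energy of 49.2 kcal/mol in electronic energy between the minima at the two ends of the path at ωB97M-V/def2-TZVP//B3LYP-D3(BJ)/def2-SVP in the gas phase. For the climb it gives a barrier of 71.6 kcal/mol in electronic energy above the minimum at the reactant end of the path at ωB97M-V/def2-TZVP//B3LYP-D3(BJ)/def2-SVP in the gas phase. As for the difference, the calculation finds that going from B3LYP-D3(BJ)/def2-SVP to ωB97M-V/def2-TZVP//B3LYP-D3(BJ)/def2-SVP, in electronic energy in the gas phase, lowers the barrier, counted from the minimum at the reactant end of the path, by 4.5 kcal/mol.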